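In `FC(F)(F)O/[CH:7]=[CH:4]/[CH:9]=[CH:5]/CCC[CH:6]=[CH2:2]`, a trifluoromethoxy group sits on C7, at one end of the carbon chain C7, C4, C9, C5 with its two double bonds. The other end, C5, carries three methylene groups that run to C6, and C6 is double-bonded to the methylene end C2. The step as drawn is `FC(F)(F)O/[CH:7]=[CH:4]/[CH:9]=[CH:5]/CCC[CH:6]=[CH2:2]>>FC(F)(F)O[C@H:7]1[CH2:2][C@@H:6]2CCC[C@H:5]2[CH:9]=[CH:4]1`. Two bonds form, C5-C6 and C7-C2. C9-C4 rises to a double bond, and C5-C9, C4-C7 and C6-C2 each drop to a single bond. In the product, a six-membered ring holds C7, C2, C6, C5, C9 and C4, the three methylene groups close a five-membered ring on C5-C6, and the trifluoromethoxy group remains on C7. The step drawn here, read from left to right, is an intramolecular Diels-Alder reaction.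

The saddle point of this step and the minima on both sides were optimised at B3LYP-D3(BJ)/def2-SVP; every other level here is a single point on those structures. The saddle point has a trans ring fusion. How high is the barrier, and what is the reaction energy? How far do these numbers differ from level to level on the same structures? The setting, unless another is named: electronic energy, B3LYP-D3(BJ)/def2-SVP, the gas phase, with a barrier measured from the reactant at its lowest located minimum.

The calculation gives a barrier that comes to 22.3 kcal/mol in electronic energy above the reactant at its lowest located minimum at B3LYP-D3(BJ)/def2-SVP in the gas phase. For the whole step it yields a -34.4 kcal/mol reaction energy in electronic energy between the reactant and the product, each at its lowest located minimum at B3LYP-D3(BJ)/def2-SVP in the gas phase.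

Two single points come next, B3LYP/6-31G(d) and B3LYP-D3(BJ)/6-31G(d). The former returns a barrier that comes to 28.4 kcal/mol in electronic energy above the reactant at its lowest located minimum at B3LYP/6-31G(d)//B3LYP-D3(BJ)/def2-SVP in the gas phase. Beside it stands a -30.2 kcal/mol reaction energy in electronic energy between the reactant and the product, each at its lowest located minimum at B3LYP/6-31G(d)//B3LYP-D3(BJ)/def2-SVP in the gas phase. In electronic energy in the gas phase, the change from B3LYP-D3(BJ)/def2-SVP to B3LYP/6-31G(d)//B3LYP-D3(BJ)/def2-SVP raises the barrier, counted from the reactant at its lowest located minimum, by 6.1 kcal/mol. The latter returns a barrier that comes to 21.9 kcal/mol in electronic energy above the reactant at its lowest located minimum at B3LYP-D3(BJ)/6-31G(d)//B3LYP-D3(BJ)/def2-SVP in the gas phase. For the step as a whole, this single point has a -35.0 kcal/mol reaction energy in electronic energy between the reactant and the product, each at its lowest located minimum at B3LYP-D3(BJ)/6-31G(d)//B3LYP-D3(BJ)/def2-SVP in the gas phase. In electronic energy in the gas phase, the change from B3LYP-D3(BJ)/def2-SVP to B3LYP-D3(BJ)/6-31G(d)//B3LYP-D3(BJ)/def2-SVP moves the barrier, counted from the reactant at its lowest located minimum, by 0.4 kcal/mol: the two values count as about the same.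

Two levels with other functionals and other basis sets remain, M06-2X/def2-TZVP and ωB97X-D/6-311+G(d,p). The first of these yields a barrier that comes to 27.6 kcal/mol in electronic energy above the reactant at its lowest located minimum at M06-2X/def2-TZVP//B3LYP-D3(BJ)/def2-SVP in the gas phase. Its energy of reaction appears as a -34.3 kcal/mol reaction energy in electronic energy between the reactant and the product, each at its lowest located minimum at M06-2X/def2-TZVP//B3LYP-D3(BJ)/def2-SVP in the gas phase. In electronic energy in the gas phase, the change from B3LYP-D3(BJ)/def2-SVP to M06-2X/def2-TZVP//B3LYP-D3(BJ)/def2-SVP raises the barrier, counted from the reactant at its lowest located minimum, by 5.3 kcal/mol. The second yields a barrier that comes to 27.9 kcal/mol in electronic energy above the reactant at its lowest located minimum at ωB97X-D/6-311+G(d,p)//B3LYP-D3(BJ)/def2-SVP in the gas phase. The same structures here carry a -39.1 kcal/mol reaction energy in electronic energy between the reactant and the product, each at its lowest located minimum at ωB97X-D/6-311+G(d,p)//B3LYP-D3(BJ)/def2-SVP in the gas phase. In electronic energy in the gas phase, the change from B3LYP-D3(BJ)/def2-SVP to ωB97X-D/6-311+G(d,p)//B3LYP-D3(BJ)/def2-SVP raises the barrier, counted from the reactant at its lowest located minimum, by 5.6 kcal/mol.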